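`C=C[N:5]=[N+:9]=[N-:1].c1cncc(C[C:4]#[CH:3])c1>>C=C[n:5]1[n:9][n:1][c:4](Cc2cccnc2)[cH:3]1`

`C=C[N:5]=[N+:9]=[N-:1].FC(F)(F)OC[C:4]#[CH:3]>>C=C[n:5]1[n:9][n:1][c:4](COC(F)(F)F)[cH:3]1`

Taken from left to right as drawn, each of the two reactions is a 1,3-dipolar cycloaddition of an azide to an alkyne.

The 3-pyridyl member and the trifluoromethoxy member share their azide and the shape of their alkyne. Left-hand side, both: vinyl azide, a chain N5, N9, N1 with the vinyl group on N5, plus a terminal alkyne with hydrogen on C3 and a methylene carbon on C4. Right-hand side, both: one molecule with a five-membered triazole ring. Going round that ring: N5, N9, N1, C4, C3, then back to N5. New on the right are N5-C3 and N1-C4, the two bonds that close the ring. No pair of bonded atoms comes apart. What is gone is the C3-C4 triple bond and the N5-N9 double bond as drawn: both are aromatic ring bonds on the right, as is N9-N1. The formal charges on N9 and N1 are gone as well. Now the changed group. The 3-pyridyl member has a 3-pyridyl ring on the methylene carbon; the trifluoromethoxy member has a trifluoromethoxy group there, bound through its oxygen. On both sides of each reaction, that group sits one atom off C4, on the methylene carbon and on no atom whose bonds change.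

For both members the reaction energy is taken between the separate, relaxed molecules of the two sides, right-hand side less left-hand side; reactants and products keep the structures optimised at B3LYP-D3(BJ)/def2-SVP, at whichever level their energy is computed; the reaction energies compared are electronic ones, for the gas phase; reaction energies are ranked with their signs, the more negative being the lower, and not ranked at 1.0 kcal/mol or less apart.

At B3LYP-D3(BJ)/def2-SVP the reaction energy of the 3-pyridyl member is -73.4 kcal/mol and that of the trifluoromethoxy member -74.7 kcal/mol, so that the trifluoromethoxy member lies 1.3 kcal/mol lower.

At ωB97M-V/def2-TZVP the 3-pyridyl member shows a reaction energy of -73.3 kcal/mol, the trifluoromethoxy member one of -74.7 kcal/mol: a difference of 1.4 kcal/mol, and the trifluoromethoxy member lies lower.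

On paper, the trifluoromethoxy member's reaction forwards and the 3-pyridyl member's backwards add up to an exchange, whose energy is the trifluoromethoxy member's reaction energy less the 3-pyridyl member's.

From B3LYP-D3(BJ)/def2-SVP to ωB97M-V/def2-TZVP, +0.1 kcal/mol is the shift of the 3-pyridyl member's reaction energy and 0.0 kcal/mol that of the trifluoromethoxy member's; the difference reads -1.3 kcal/mol at B3LYP-D3(BJ)/def2-SVP and -1.4 kcal/mol at ωB97M-V/def2-TZVP and so changes by 0.1 kcal/mol.

The count for this class covers 697 pairs built from 504 reactions: a reaction energy shifts by 0.6 kcal/mol in the median, a difference by 0.4 kcal/mol (sizes only); eight in ten differences change by 0.8 kcal/mol at most; a lower member can be named at B3LYP-D3(BJ)/def2-SVP in 438 pairs: at ωB97M-V/def2-TZVP the same member is lower in 398, the other in none, and the call is too close in 40; this pair was itself counted for the class.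

If a further pair from the class is to be judged, the difference at ωB97M-V/def2-TZVP can be put equal to the one at B3LYP-D3(BJ)/def2-SVP, a rule that is off by 0.8 kcal/mol or less eight times out of ten; the lower member stays the lower in 398 of 438 pairs that can be ranked; one reaction energy alone shifts by 0.6 kcal/mol in the median, more than the 0.4 kcal/mol of a difference but short of double; what is measured is the change of level, not the error of either level.

This pair: a change of 0.1 kcal/mol in the difference, within the 0.8 kcal/mol that covers eight pairs in ten; the trifluoromethoxy member stays the lower member, at B3LYP-D3(BJ)/def2-SVP and at ωB97M-V/def2-TZVP.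

How often such an estimate holds was counted on some computed cases of the class; for further cases it may hold less often.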